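Groups at the reacting atoms, as drawn in `C[CH:8]=[CH2:6].O=C[CH2:9][CH3:7]>>O=C[CH:9]=[CH2:7].C[CH2:8][CH3:6]`: in propene, C8 is the inner alkene carbon and carries the methyl group, and C6 is the unsubstituted methylene end of the same double bond. In propanal, C9 is the carbon next to the aldehyde group, and C7 is the terminal methyl carbon bonded to C9. C9 carries H9 and one further hydrogen; C7 carries H7 and two further hydrogens. The aldehyde group and the methyl group of propene each sit one bond away from a reacting atom, and both carbon skeletons stay as drawn. This step takes two molecules in and gives two molecules out. Its class: steps of two public data sets, computed anew, in which bonds between the same elements form, break and change their order in the same pattern.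

Now the step itself. Two hydrogens pass from propanal to propene. H9 leaves C9 and lands on C8: the H9-C9 bond breaks and the C8-H9 bond forms. H7 leaves C7 and lands on C6: the H7-C7 bond breaks and the C6-H7 bond forms. At the saddle point the reacting atoms form a ring of six atoms: C8, H9, C9, C7, H7 and C6. C9-C7 rises to a double bond, and that is what is new in acrolein: C9 now bears the aldehyde group and one hydrogen, and C7 is a methylene end. C8-C6 drops to a single bond, and that gives propane: C8 now bears the methyl group, the former H9 and one further hydrogen, and C6 is a methyl carbon with the former H7 among its three hydrogens.

Counted from the separated molecules: electronic energies, gas phase, geometries from B3LYP-D3(BJ)/def2-SVP throughout. The barrier of this step: 45.9 kcal/mol at M06-2X/def2-TZVP; 47.1 kcal/mol at ωB97M-V/def2-TZVP; the move, +1.2 kcal/mol. Eight of ten of the 71 steps of its class computed alike show a move between -0.2 kcal/mol and +1.1 kcal/mol, with a median of +0.4 kcal/mol: this step lies over the upper end of that span. Between M06-2X/def2-TZVP and ωB97M-V/def2-TZVP the class's median move is small, +0.4 kcal/mol: on a next step of this class computed alike it is the allowance that counts: 0.7 kcal/mol around the barrier at M06-2X/def2-TZVP with the median added, as in eight of ten or more of these steps. For this step the sum is 46.3 kcal/mol and the barrier at ωB97M-V/def2-TZVP 47.1 kcal/mol: 0.8 kcal/mol apart, outside the allowance; with nothing added the two barriers lie 1.2 kcal/mol apart; this step is itself among the 71 steps counted.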